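`Brc1ccc([C:9]2=[CH:3][CH:8]=[CH:2][C@@H:7]2[SiH3:5])cc1>>Brc1ccc([C@:9]2([SiH3:5])[CH:7]=[CH:2][CH:8]=[CH:3]2)cc1`

`F[C:9]1=[CH:3][CH:8]=[CH:2][C@H:7]1[SiH3:5]>>F[C@:9]1([SiH3:5])[CH:3]=[CH:8][CH:2]=[CH:7]1`

Each of the two reactions drawn here, read from left to right, is a [1,5]-sigmatropic shift of a silyl group around a cyclopentadiene ring.

What stays the same in both reactions is the skeleton: a five-membered carbon ring that remains closed, with a silyl group on its one saturated carbon. The ring atoms run C7, C2, C8, C3, C9 and back to C7, and each label names the same position in both reactions. In each reactant, Si5 is bonded to C7, which also bears a hydrogen, and C9-C3 and C8-C2 are the double bonds. The bond Si5-C9 forms and the bond Si5-C7 breaks, and the silyl group ends on the ring neighbour of its starting carbon. C9-C3 and C8-C2 each drop to a single bond; C7-C2 and C3-C8 each rise to a double bond. The one group that is changed stands on C9, the atom that gains the bond to silicon: the 4-bromophenyl member carries there a benzene ring with a bromine opposite the point of attachment, the fluoro member a fluorine atom. That group is bonded directly to a reacting atom, and its own bond to C9 stays in place. Each product is a cyclopentadiene whose saturated ring carbon is C9, bearing both the silyl group and the changed group, and C7 is a ring carbon with one hydrogen.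

The numbers compared are electronic energies in the gas phase; no structure is optimised anew for either level: the geometries are those of B3LYP-D3(BJ)/def2-SVP; either member's barrier starts from the reactant at its lowest located minimum; a gap is called only where it is larger than 1.0 kcal/mol.

At B3LYP/def2-SVP the calculation gives 17.8 kcal/mol for the 4-bromophenyl member and 20.2 kcal/mol for the fluoro member; the 4-bromophenyl member's is the lower by 2.4 kcal/mol.

The 4-bromophenyl member's barrier stands at 17.2 kcal/mol and the fluoro member's at 19.8 kcal/mol at B3LYP-D3(BJ)/def2-SVP; between the two lies a gap of 2.6 kcal/mol, the 4-bromophenyl member being the lower.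

The barriers move by -0.6 kcal/mol for the 4-bromophenyl member and by -0.4 kcal/mol for the fluoro member between B3LYP/def2-SVP and B3LYP-D3(BJ)/def2-SVP; the gap, the fluoro member's barrier less the 4-bromophenyl member's, goes from +2.4 kcal/mol to +2.6 kcal/mol: a move of 0.2 kcal/mol.

Among 132 counted pairs that 107 reactions of the class form, by size, the median move is 0.8 kcal/mol for a barrier and 0.4 kcal/mol for a gap, and eight gaps of ten move by 0.6 kcal/mol or less; 102 of the pairs have a gap that is called at B3LYP/def2-SVP: at B3LYP-D3(BJ)/def2-SVP the order is kept in 94 of these, turned round in none and too close to call in 8; this pair is one of those counted.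

When a further pair of the class is taken up, what the gap is at B3LYP/def2-SVP serves as the estimate at B3LYP-D3(BJ)/def2-SVP, and 0.6 kcal/mol is what eight of ten keep within; against a gap's 0.4 kcal/mol, a barrier's own median move is 0.8 kcal/mol: twice as much or more; these numbers leave aside how near either level comes to the truth.

With 0.2 kcal/mol, the move of this pair's gap lies within the 0.6 kcal/mol that eight of ten keep; and the order stands: the lower barrier is the 4-bromophenyl member's at B3LYP/def2-SVP and at B3LYP-D3(BJ)/def2-SVP.

How often such an estimate holds was counted on some computed cases of the class; for further cases it may hold less often.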